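Let us write the two molecules side by side on the board: `COC[C@H:4](C)[C:2](=O)[N:3]=[N+:8]=[N-:9]` and `CC(C)C[C@@H:4](C)[C:2](=O)[N:3]=[N+:8]=[N-:9]`. In both, the carbonyl carbon C2 is bonded to C4 on one side and to the azide nitrogen N3 on the other, and N3 runs on through N8 to N9. C4 bears a methyl group and a hydrogen in both molecules. Its third substituent is what we vary: a methoxymethyl group in one member, an isobutyl group in the other. For the methoxymethyl member we draw `COC[C@H:4](C)[C:2](=O)[N:3]=[N+:8]=[N-:9]>>COC[C@H:4](C)[N:3]=[C:2]=O.[N:8]#[N:9]`, and the isobutyl member is drawn the same way. We see that C4-N3 forms, C4-C2 breaks and N3-N8 breaks. The group that varies sits directly on C4, an atom that takes up one bond and gives up another.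

The forecaster pictured C4 carrying a partial positive charge at a bridged transition state. It reasoned that a branched alkyl chain should help carry that charge. It argued that the oxygen of the methoxymethyl group would drain electron density from C4. The forecaster expected the isobutyl member to have the lower barrier. It expected a gap set by an inductive pull through one methylene.

Unless something else is named, an energy here is an electronic energy at ωB97M-V/def2-TZVP on geometries from B3LYP-D3(BJ)/def2-SVP in the gas phase, and a barrier is counted from the reactant at its lowest located minimum. The blind forecast that the isobutyl member would have the lower barrier holds: the barrier in electronic energy above the reactant at its lowest located minimum at ωB97M-V/def2-TZVP//B3LYP-D3(BJ)/def2-SVP in the gas phase for the isobutyl member, 25.8 kcal/mol, is lower than that for the methoxymethyl member, 27.9 kcal/mol. On the size of the gap, the blind forecast of 1.5 kcal/mol for the gap by which the isobutyl member would lie below the other, both barriers taken in electronic energy above the reactant at its lowest located minimum at ωB97M-V/def2-TZVP//B3LYP-D3(BJ)/def2-SVP in the gas phase, came out 0.6 kcal/mol too small, which counts as a hit. Taken from one member to the other, the barrier in electronic energy above the reactant at its lowest located minimum at ωB97M-V/def2-TZVP//B3LYP-D3(BJ)/def2-SVP in the gas phase of the isobutyl member lies 2.1 kcal/mol below that of the methoxymethyl member.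

Now we look at each transition state in turn. Charges are IAO charges and bond orders are Wiberg bond orders in the IAO basis, at B3LYP-D3(BJ)/def2-SVP. We begin where the group was changed. At C4, the methoxymethyl member shows -0.11 e on C4 at the transition state of the methoxymethyl member, and the isobutyl member shows -0.09 e on C4 at the transition state of the isobutyl member. By these IAO charges, the forecaster's guess of a partial positive charge on C4 does not hold in either member. Next we ask about the three bonds that form or break, and about the charges on the neighbouring atoms. The two members are about the same in the C4-N3 distance, the C4-C2 distance, the N3-N8 distance, the charge on C2, the charge on N3 and the charge on N8, all at the transition state.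

Within each member, how do the bonds stand against N3-N8? At the transition state of the methoxymethyl member, C4-N3 is less advanced than N3-N8, and N3-N8 is further along than C4-C2 at the transition state of the methoxymethyl member. On the board beside it goes the isobutyl member: at the transition state of the isobutyl member, C4-N3 is less advanced than N3-N8, and at the transition state of the isobutyl member, C4-C2 is less advanced than N3-N8. Where on the path does the saddle point sit? The transition state is early in both members.

And where the step ends, the reaction energy in electronic energy between the separate, relaxed molecules of the two sides at ωB97M-V/def2-TZVP//B3LYP-D3(BJ)/def2-SVP in the gas phase for the isobutyl member, -54.0 kcal/mol, is higher than that for the methoxymethyl member, -55.1 kcal/mol. Our last line on the board is a second pair of barriers: the barrier in electronic energy above the reactant at its lowest located minimum at B3LYP-D3(BJ)/def2-SVP in the gas phase for the isobutyl member, 33.7 kcal/mol, is lower than that for the methoxymethyl member, 35.7 kcal/mol.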